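What does trading a methoxymethyl group for a difluoromethyl group do to a ring closure when that group touches no reacting atom?

Start from the drawing, methoxymethyl member first: `C1CC12[CH:2]=[CH:8][CH:5]=[CH:4]2.COCC[CH:9]=[O:7]>>COCC[C@H:9]1[C@@H:2]2C3(CC3)[C@@H:4]([CH:5]=[CH:8]2)[O:7]1`. The diene `[CH:8]1=[CH:2]C2([CH:4]=[CH:5]1)CC2` is common to both members. It meets the aldehyde `COCC[CH:9]=[O:7]` here and the aldehyde `[O:7]=[CH:9]CC(F)F` in the other member. Two bonds form, C2-C9 and C4-O7. C9-O7 drops to a single bond, C2-C8 and C5-C4 drop to single bonds, and C8-C5 rises to a double bond. The carbon between C2 and C4 carries the three-membered ring and takes part in neither new bond.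

Now the change itself. C9 carries a methylene, and the varied group hangs on that methylene. The group therefore sits further off: it is on no atom that gains a bond, but on a neighbour of one. The chain that carries it ends at C9, the atom where C2-C9 forms. C4-O7 is then reached through O7, the partner of C9 in the carbonyl.

Two things are open. How high is the barrier in each member? And does anything at the transition state differ between them?

Energies first, with the convention for these notes: what follows is electronic energy at ωB97M-V/def2-TZVP on geometries from B3LYP-D3(BJ)/def2-SVP in the gas phase, with each barrier counted from the separated molecules, wherever nothing else is named. For the swap of the group, going from the methoxymethyl member to the difluoromethyl member lowers the barrier in electronic energy above the separated molecules at ωB97M-V/def2-TZVP//B3LYP-D3(BJ)/def2-SVP in the gas phase by 3.9 kcal/mol, from 23.7 kcal/mol to 19.8 kcal/mol.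

On to the transition states. In each member the reacting atoms form a ring of six atoms, with the endo shape. For the two new bonds, one definition to keep in mind: by bond order is meant the Wiberg bond order in the IAO basis, by charge the IAO charge, at B3LYP-D3(BJ)/def2-SVP.

Which has come further in each member, C2-C9 or C4-O7? At the transition state of the methoxymethyl member, C4-O7 is less advanced than C2-C9, and at the transition state of the difluoromethyl member, C2-C9 is further along than C4-O7. What about the share of each bond's change, and the charges on C2, C4, C9 and O7? Side by side, the two members are about the same in the share of its change in bond order that C2-C9 has made, the share of its change in bond order that C4-O7 has made, the charge on C2, the charge on C4, the charge on C9 and the charge on O7, all at the transition state.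

Where do the transition states stand along the path? The transition state is central in both members.

Where does each step end? The methoxymethyl member closes to `COCC[C@@H:9]1[O:7][C@@H:4]2[CH:5]=[CH:8][C@H:2]1C21CC1`, the difluoromethyl member to `FC(F)C[C@H:9]1[O:7][C@H:4]2[CH:5]=[CH:8][C@@H:2]1C21CC1`, each with an oxygen bridge between C4 and C9. For these two products, the reaction energy in electronic energy between the separate, relaxed molecules of the two sides at ωB97M-V/def2-TZVP//B3LYP-D3(BJ)/def2-SVP in the gas phase for the difluoromethyl member, -10.6 kcal/mol, is lower than that for the methoxymethyl member, -8.0 kcal/mol.

Final item for these notes, the barriers once again from the calculation that supplied the geometries: the barrier in electronic energy above the separated molecules at B3LYP-D3(BJ)/def2-SVP in the gas phase for the difluoromethyl member, 16.9 kcal/mol, is lower than that for the methoxymethyl member, 20.5 kcal/mol.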